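Student: Looking at `CC(C)[C:7]1([C:3](=O)[N:8]=[N+:1]=[N-:9])CC1>>CC(C)[C:7]1([N:8]=[C:3]=O)CC1.[N:1]#[N:9]`, which bonds have to be made and which have to be broken?

Tutor: One bond has to be made, C7-N8, and two have to be broken, C7-C3 and N8-N1. The step drawn here, read from left to right, is a Curtius rearrangement. Take the left side of the drawing. The single reactant, `CC(C)[C:7]1([C:3](=O)[N:8]=[N+:1]=[N-:9])CC1`, is an acyl azide built on a cyclopropane ring. One ring carbon, C7, carries an isopropyl group as well as the carbonyl carbon C3. C3 bears a doubly bonded oxygen and is singly bonded to N8. From N8 the azide chain runs on through N1 to N9, with a formal plus charge on N1 and a formal minus charge on N9. The right side holds two molecules. One is the isocyanate `CC(C)[C:7]1([N:8]=[C:3]=O)CC1`, where C7 is bonded to N8 and the chain runs from N8 through C3 to the oxygen. C3-N8 rises to a double bond, which gives C3 two double bonds, one to N8 and one to oxygen. The other molecule is dinitrogen, `[N:1]#[N:9]`, made of N1 and N9 alone and carrying no formal charges. N1-N9 is drawn double in the reactant and triple in dinitrogen.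

One set of geometries, optimised at B3LYP-D3(BJ)/def2-SVP, serves both levels; by reaction energy is meant the difference between the separate, relaxed molecules of the two sides; all energies are electronic energies in the gas phase. The reaction energy of this step is -45.9 kcal/mol at B3LYP/def2-SVP, -42.6 kcal/mol at B3LYP-D3(BJ)/def2-SVP; that is a shift of +3.3 kcal/mol. Within the class, over 224 counted steps, the shift has its median at +3.2 kcal/mol; +2.4 kcal/mol to +3.8 kcal/mol holds eight of ten; this step, one of those counted, lies inside that span. For a further step in this class, the reaction energy at B3LYP-D3(BJ)/def2-SVP is estimated as the one at B3LYP/def2-SVP plus 3.2 kcal/mol, give or take 0.8 kcal/mol, that span's farthest reach from its median; it is the shift's spread that the margin measures: how near either level comes to the true value is another matter. On this step: -45.9 kcal/mol plus 3.2 kcal/mol gives -42.7 kcal/mol, where B3LYP-D3(BJ)/def2-SVP gives -42.6 kcal/mol, 0.1 kcal/mol away, inside the margin. On the same geometries the more reliable ωB97M-V/def2-TZVP gives this step a reaction energy of -51.8 kcal/mol.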